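`C[C@@:8]1(c2ccncc2)[CH2:6][CH:7]=[N:9]1>>C/[C:8](c1ccncc1)=[N:9]\[CH:7]=[CH2:6]`

`CCO[C@@:8]1(C)[CH2:6][CH:7]=[N:9]1>>CCO/[C:8](C)=[N:9]/[CH:7]=[CH2:6]`

Taken from left to right as drawn, the one reaction is a four-electron ring opening of a 1-azetine and so is the other.

The 4-pyridyl member and the ethoxy member share the same four reacting atoms, C6, C7, N9 and C8, and both carry a methyl group on C8. On the left-hand side of each reaction these four atoms make up a four-membered ring. C6 is a methylene carbon, C7 carries one hydrogen and a double bond to N9, and C8 carries no hydrogen and is joined to both C6 and N9. On the right-hand side the ring is gone, and the same atoms stand in an open chain, linked C8, N9, C7, C6 in a row. C6-C8 breaks. C6-C7 rises to a double bond, which leaves C6 as the methylene end of the chain. N9-C8 rises to a double bond as well. C7-N9 drops to a single bond.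

The one group that is changed sits on C8. The 4-pyridyl member has a 4-pyridyl group there, joined through the ring carbon opposite the ring nitrogen, and the ethoxy member has an ethoxy group, joined through its oxygen. On the left-hand side that group stands on the ring carbon at one end of the bond that breaks. On the right-hand side it stands on the carbon of the new double bond to N9.

The four reaction energies are electronic energies, computed at B3LYP-D3(BJ)/def2-SVP; right-hand side less left-hand side, taken between the reactant and the product, each at its lowest located minimum: that is either member's reaction energy; two reaction energies within 1.0 kcal/mol of each other are too close to call; otherwise the more negative one is named as the lower; reactants and products keep their gas-phase structures, and the solvent model is applied to these in a single-point calculation.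

For the reaction energy in the gas phase the calculation returns -11.7 kcal/mol for the 4-pyridyl member and -20.9 kcal/mol for the ethoxy member, so that the ethoxy member lies 9.2 kcal/mol lower.

The 4-pyridyl member's reaction energy in a conductor-like polarizable continuum model of acetonitrile amounts to -11.0 kcal/mol, the ethoxy member's to -20.3 kcal/mol; the two differ by 9.3 kcal/mol, with the ethoxy member the lower.

The ethoxy member's reaction energy less the 4-pyridyl member's equals the energy of an exchange on paper, in which the ethoxy member's reaction runs forwards and the 4-pyridyl member's backwards.

On going from the gas phase to the conductor-like model of acetonitrile the reaction energy of the 4-pyridyl member shifts by +0.7 kcal/mol, the one of the ethoxy member by +0.6 kcal/mol; that takes the difference from -9.2 kcal/mol to -9.3 kcal/mol: a change of 0.1 kcal/mol.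

From 264 reactions of this class 313 pairs were formed and counted: this change of medium shifts a reaction energy by 0.9 kcal/mol and the difference within a pair by 0.4 kcal/mol, median sizes; in eight pairs out of ten the difference changes by at most 0.8 kcal/mol; a lower member can be named in the gas phase in 232 pairs: in the conductor-like model of acetonitrile the same member is lower in 218, the other in none, and the call is too close in 14; that count includes this pair.

Given a further pair from this class, the difference in the gas phase serves as the estimate in the conductor-like model of acetonitrile, to within 0.8 kcal/mol eight times out of ten; the ranking is kept in 218 of 232 ranked pairs; one reaction energy alone shifts by 0.9 kcal/mol in the median, at least double the 0.4 kcal/mol of a difference; the counts compare one setting with the other and give no verdict on the continuum model.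

For this pair the rule is off by 0.1 kcal/mol, a miss within the 0.8 kcal/mol that covers eight pairs in ten; and the ethoxy member keeps the lower reaction energy from the gas phase to the conductor-like model of acetonitrile.

How often such an estimate holds was counted on some computed cases of the class; for further cases it may hold less often.

B3LYP-D3(BJ)/def2-SVP puts the gas-phase reaction energies too low: on the same geometries ωB97M-V/def2-TZVP gives -4.7 kcal/mol for the 4-pyridyl member and -15.2 kcal/mol for the ethoxy member.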